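`COC(=O)O[CH:9]=[CH2:1].Fc1ccc([C:8](=[O:3])[O:4][OH:2])cc1>>COC(=O)O[C@@H:9]1[CH2:1][O:2]1.Fc1ccc([C:8]([OH:3])=[O:4])cc1`

`[CH2:1]=[CH2:9].Fc1ccc([C:8](=[O:3])[O:4][OH:2])cc1>>[CH2:1]1[CH2:9][O:2]1.Fc1ccc([C:8]([OH:3])=[O:4])cc1`

The two reactions shown share their class: either one, taken from left to right as drawn, is an epoxidation of an alkene by a peracid (the Prilezhaev reaction).

Both reactions use the same oxidant: a peracid with a fluorine-bearing aromatic ring stands on each left-hand side, and the corresponding fluorinated benzoic acid stands on each right-hand side. The other left-hand component is an alkene with the carbons C1 and C9; the other right-hand component is an epoxide, a three-membered ring of C1, C9 and O2. The right-hand side has three bonds that the left-hand side lacks: C1-O2 and C9-O2, which close the ring, and H2-O3, which completes the hydroxyl group of the benzoic acid. Gone from the right-hand side are O2-O4 and O2-H2. C1-C9 drops to a single bond. In the acid component, C8-O3 drops to a single bond and O4-C8 rises to a double bond.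

The two reactions differ in one group, the substituent on C9. In the methoxycarbonyloxy member this is the methoxycarbonyloxy group, a methyl carbonate unit bonded to C9 through one of its oxygen atoms, at an alkene carbon on the left-hand side and at a ring carbon on the right-hand side. In the hydrogen member it is a hydrogen atom: the alkene is ethene, and the epoxide is the parent ring. On both sides the changed group sits directly on C9, an atom whose bonds change, and next to C1.

Reaction energies are ranked with their signs, the more negative being the lower, and not ranked at 1.0 kcal/mol or less apart; neither the kind of energy nor the medium changes: each number is an electronic reaction energy in the gas phase; the same structures, those optimised at B3LYP-D3(BJ)/def2-SVP, are used at both levels; both reaction energies are defined alike: the difference between the separate, relaxed molecules of the two sides, with the left-hand side subtracted.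

At B3LYP-D3(BJ)/def2-SVP the methoxycarbonyloxy member shows a reaction energy of -49.0 kcal/mol, the hydrogen member one of -47.1 kcal/mol: the methoxycarbonyloxy member is lower in reaction energy by 1.9 kcal/mol.

The methoxycarbonyloxy member's reaction energy at B3LYP-D3(BJ)/def2-TZVP amounts to -46.6 kcal/mol, the hydrogen member's to -45.0 kcal/mol; the methoxycarbonyloxy member's reaction energy is the lower of the two, by 1.6 kcal/mol.

Run the hydrogen member's reaction forwards and the methoxycarbonyloxy member's backwards, on paper: the energy of that exchange is the hydrogen member's reaction energy less the methoxycarbonyloxy member's.

As the level changes, the methoxycarbonyloxy member's reaction energy shifts by +2.4 kcal/mol, the hydrogen member's by +2.1 kcal/mol; that takes the difference from +1.9 kcal/mol to +1.6 kcal/mol: a change of 0.3 kcal/mol.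

From 412 reactions of this class 570 pairs were formed and counted: one reaction energy shifts by 2.9 kcal/mol and a pair's difference by 0.2 kcal/mol (median sizes); in eight pairs out of ten the difference changes by 0.5 kcal/mol at most; ranking is possible at B3LYP-D3(BJ)/def2-SVP for 314 pairs: at B3LYP-D3(BJ)/def2-TZVP the ranking comes out the same in 302, opposite in none, too close to call in 12; this pair is part of that count.

For a pair of the class that was not counted, no correction is applied: the difference at B3LYP-D3(BJ)/def2-SVP is taken over at B3LYP-D3(BJ)/def2-TZVP, and eight times out of ten that misses by 0.5 kcal/mol or less; in 302 of the 314 ranked pairs the lower member stays the same; the 0.2 kcal/mol of a difference compares with 2.9 kcal/mol for a reaction energy on its own: at least double; the accuracy of either level is not what these counts test.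

This pair: a change of 0.3 kcal/mol in the difference, within the 0.5 kcal/mol that covers eight pairs in ten; and the methoxycarbonyloxy member keeps the lower reaction energy from B3LYP-D3(BJ)/def2-SVP to B3LYP-D3(BJ)/def2-TZVP.

How often such an estimate holds was counted on some computed cases of the class; for further cases it may hold less often.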